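I begin with the drawing and read the groups off it: `CC(=O)[N-:8]/[N+:5](C)=[N:4]/C.C[C:7]#[CH:9]>>CC(=O)[N:8]1[N:5](C)[N:4](C)[CH:9]=[C:7]1C`. The three-nitrogen chain runs N8, N5, N4. N8 carries an acetyl group and the formal negative charge. N5 carries a methyl group and the formal positive charge. N4 carries a methyl group as well, and N4 is drawn double to N5. In the alkyne, C7 bears a methyl group and C9 bears one hydrogen. C7 and C9 are joined by the triple bond.

As drawn, from left to right, this step is a 1,3-dipolar cycloaddition of an azimine to an alkyne.

I pair the ends of the chain with the ends of the alkyne. Two bonds form: N4-C9 and N8-C7. That puts the acetyl-bearing N8 on the methyl-bearing C7, and the methyl-bearing N4 on C9, which keeps its hydrogen. The product as drawn has a ring of five atoms: N8, N5, N4, C9 and C7. N4-N5 drops to a single bond. C9-C7 is triple on the left and double on the right. The formal charges are gone on the right. I commit to that map before any number comes in.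

The drawing leaves two things open: the height of the path and the place of the transition state. For the numbers I fix the terms: the level is B3LYP-D3(BJ)/def2-SVP in the gas phase and the energies are given in electronic energy, unless something else is named; a barrier is counted from the complex of the two partners. For the bonds, bond orders are Wiberg bond orders in the IAO basis.

I look at N4 and C9, then at N8 and C7. At 3% of the stretch of the path in which the bonds change the electronic energy at B3LYP-D3(BJ)/def2-SVP in the gas phase is 6.5 kcal/mol above the complex of the two partners, with N4-C9 at 2.50 Å (bond order 0.07), N8-C7 at 2.67 Å (0.05).

Where does the transition state lie? The transition state comes at 38% of the stretch of the path in which the bonds change. Judged by how far the bond changes have come, the transition state is early.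

What do N4-C9 and N8-C7 look like at that place? At 38% of the stretch of the path in which the bonds change the electronic energy at B3LYP-D3(BJ)/def2-SVP in the gas phase is 14.0 kcal/mol above the complex of the two partners, with N4-C9 at 2.09 Å (bond order 0.36), N8-C7 at 2.28 Å (0.25).

How high is this saddle point? The calculation gives a barrier of 14.0 kcal/mol in electronic energy above the complex of the two partners at B3LYP-D3(BJ)/def2-SVP in the gas phase. Beside it stands a barrier of 17.5 kcal/mol in electronic energy above the complex of the two partners at ωB97M-V/def2-TZVP//B3LYP-D3(BJ)/def2-SVP in the gas phase. The path runs in one stage.

I stay with N4, C9, N8 and C7 and move on along the path. At 98% of the stretch of the path in which the bonds change the electronic energy at B3LYP-D3(BJ)/def2-SVP in the gas phase is 38.2 kcal/mol below the complex of the two partners, with N4-C9 at 1.45 Å (bond order 1.06), N8-C7 at 1.57 Å (0.90). The point at 98% of that stretch is not the path's end: its energy stands 12.9 kcal/mol above the minimum at the product end of the path. The step carries a -51.1 kcal/mol reaction energy in electronic energy between the minima at the two ends of the path at B3LYP-D3(BJ)/def2-SVP in the gas phase.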